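Start at the reactant end of the path, with the two molecules as they come out of the bottle and every drawn bond in its place. The reaction as drawn is `Fc1ccc([N:4]=[N+:3]=[N-:8])cc1.FC(F)(F)OC[C:6]#[CH:2]>>Fc1ccc(-[n:4]2[n:3][n:8][c:6](COC(F)(F)F)[cH:2]2)cc1`. As drawn, from left to right, this step is a 1,3-dipolar cycloaddition of an azide to an alkyne.

Read the left side as you would any synthetic plan. The azide is a chain of three nitrogens, N4, N3 and N8, and N4 is attached to a benzene ring that carries a fluorine in the para position. The alkyne is a short chain. C2 is its terminal carbon and carries the hydrogen. C6 is joined to C2 by the triple bond and carries a methylene group, which leads through an oxygen to the trifluoromethyl group.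

Now the right side. The product holds a five-membered ring of three nitrogens and two carbons, with the aryl group and the side chain as substituents. Going across the arrow, N4 keeps its aryl group, C6 keeps the side chain and C2 keeps its hydrogen. N3 stays between N4 and N8, and C2 stays joined to C6. The fluorine, the methylene group and the trifluoromethyl group look the same on both sides. Two bonds form, N4-C2 and N8-C6. Those two bonds close the ring, and they are the ones I want to follow from here on. What I want from the calculation is a sense of what it takes to make this ring.

Unless something else is named, an energy here is an electronic energy at B3LYP-D3(BJ)/def2-SVP in the gas phase and a barrier is counted from the complex of the two partners. Bond orders are Wiberg bond orders in the IAO basis.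

The atoms to watch are N4 and C2, and N8 and C6. The point at 2% of the stretch of the path in which the bonds change has an electronic energy at B3LYP-D3(BJ)/def2-SVP in the gas phase of 11.7 kcal/mol above the complex of the two partners, with 2.45 Å for N4-C2 (bond order 0.08), 2.55 Å for N8-C6 (0.06).

Where does the transition state lie? 31% of the stretch of the path in which the bonds change lies before the transition state. At the transition state the two forming bonds stand, on average, at 22% of their change in bond order; under 40% counts as early and over 60% as late, so it is early; the per cent of the stretch measures something else, the place on the way. The path runs in one stage.

How high is the transition state? The calculation gives a barrier of 17.3 kcal/mol above the complex of the two partners, in electronic energy at B3LYP-D3(BJ)/def2-SVP in the gas phase. Beside it stands a barrier of 21.2 kcal/mol above the complex of the two partners, in electronic energy at ωB97M-V/def2-TZVP//B3LYP-D3(BJ)/def2-SVP in the gas phase.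

Then the bonds to read are again N4-C2 and N8-C6. The point at 75% of the stretch of the path in which the bonds change has an electronic energy at B3LYP-D3(BJ)/def2-SVP in the gas phase of 16.5 kcal/mol below the complex of the two partners, with 1.71 Å for N4-C2 (bond order 0.89), 1.64 Å for N8-C6 (0.95). The point at 75% of that stretch is not the path's end: its energy stands 52.2 kcal/mol above the minimum at the product end of the path. The whole step comes out at a -68.7 kcal/mol reaction energy between the minima at the two ends of the path, in electronic energy at B3LYP-D3(BJ)/def2-SVP in the gas phase.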